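`N[C:2](N)=[C:8]([NH2:5])[C:1]1(N)CC1`

Note to self, start with the drawing: C2 bears two amino groups, C8 bears the amino group N5, and C1 bears an amino group and is also a member of a three-membered carbon ring: `N[C:2](N)=[C:8]([NH2:5])[C:1]1(N)CC1>>N[C:2](N)([C-:8]=[NH2+:5])[C:1]1(N)CC1`. The bonds that change in this step: a carbon-carbon bond forms, a carbon-carbon bond breaks, a carbon-nitrogen single bond becomes a double bond and a carbon-carbon double bond becomes a single bond; the members of its class, steps that start from one molecule, drawn from a public data set and recomputed here, share this pattern. In the steps of one class the same bonds change and the same ones share an atom; the members have at most 10 non-hydrogen atoms. The reactant is one neutral molecule built around the C2-C8 double bond. C8 has no hydrogen: its three partners are C2, N5 and the ring carbon C1. C1 and C2 share no bond in the reactant and are joined only through C8. The two other ring atoms are unlabelled methylene carbons. C1-C2 forms and C1-C8 breaks, so the ring carbon C1 changes its partner from C8 to C2. C8-N5 rises to a double bond and C8-C2 drops to a single bond. At the saddle point C1, C2 and C8 form a three-membered ring, and N5 lies outside it. In the product, C2 has four single bonds, one of them the new bond to C1. C8 now bears only C2 and N5, with a formal negative charge. N5 keeps two hydrogens and bears a formal positive charge. In this class one molecule passes through the saddle point; level, geometries and harmonic frequencies: B3LYP-D3(BJ)/def2-SVP, gas phase; both barriers count from the minimum at the reactant end of the path. A barrier with zero-point energy is the electronic barrier plus the change in the energy that vibrations retain at absolute zero. -2.2 kcal/mol: that is the correction of this step, whose barrier is 63.9 kcal/mol in electronic energy and 61.7 kcal/mol with zero-point energy. In the 110 steps counted for this class the median correction is -2.0 kcal/mol, four in five from -2.6 kcal/mol to -1.6 kcal/mol; this step's correction lies inside that range. A margin of 0.6 kcal/mol around the electronic barrier less 2.0 kcal/mol took in at least four in five of these steps: keep it for a further step. The rule's answer for this step is 61.9 kcal/mol, the calculated barrier 61.7 kcal/mol; they part by 0.2 kcal/mol: inside the margin.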